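`C[C@@H:7]1[C:8](=O)[O:5][CH2:6][CH:4]=[C:1]1c1ccccc1`

A phenyl group on C1, a methyl group on C7 and a carbonyl oxygen on C8: those are the groups you find on the reacting atoms of `C[C@@H:7]1[C:8](=O)[O:5][CH2:6][CH:4]=[C:1]1c1ccccc1>>C/[CH:7]=[C:1](\c1ccccc1)[CH:4]=[CH2:6].O=[C:8]=[O:5]`. As drawn, from left to right, this step is a retro-hetero-Diels-Alder loss of carbon dioxide from a 3,6-dihydro-2-pyranone to a diene.

Now take the reactant, `C[C@@H:7]1[C:8](=O)[O:5][CH2:6][CH:4]=[C:1]1c1ccccc1`, piece by piece. What does its ring contain? Six atoms: C7, C8, O5, C6, C4 and C1. C8 is the carbonyl carbon of an ester group, and O5 is the ring oxygen of that ester, joined on its other side to C6, a methylene carbon. C6 is attached to C4, which carries one hydrogen and is double-bonded to C1. C1 holds the phenyl group and is joined to C7. C7 closes the ring by its link to C8, and it carries one hydrogen and the methyl group; it is also the one stereocentre of the reactant as drawn.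

How many molecules do you get from this one? Two, and for that the ring must open in two places. C7-C8 breaks, and C6-O5 breaks. Which other bonds change? Look along the carbon chain that remains. C7-C1 rises to a double bond, C4-C6 rises to a double bond, and C1-C4 drops to a single bond. On the other fragment, O5-C8 rises to a double bond. Count them up: two bonds break, four change their order, and no new link forms between atoms that were apart.

What is new in the products? The fragment `O=[C:8]=[O:5]` is carbon dioxide, with C8 now bearing its two oxygens by double bonds. The open chain `[CH2:6]=[CH:4]/[C:1](=[CH:7]/C)c1ccccc1` is a diene, with a methylene end at C6 and the stereocentre at C7 gone.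

B3LYP-D3(BJ)/def2-SVP for energies, geometries and harmonic frequencies alike, an ideal gas at 298.15 K and 1 atm; in this class one molecule passes through the saddle point, and barriers count from the reactant at its lowest located minimum. From electronic to Gibbs free energy a barrier adds three changes: zero-point energy, thermal enthalpy, and entropy times minus the temperature. A correction of -2.3 kcal/mol leads from 37.6 kcal/mol in electronic energy to 35.3 kcal/mol in free energy. Over 491 counted reactions of the class: a median of -2.2 kcal/mol, -2.9 kcal/mol to -1.4 kcal/mol for four in five; here it lies inside that range. What to try on a further reaction of the class: take off 2.2 kcal/mol, allow a margin of 0.8 kcal/mol; at least four cases in five stayed inside that. For this reaction the median correction gives 35.4 kcal/mol, the computed barrier 35.3 kcal/mol: a gap of 0.1 kcal/mol, inside the margin.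

How often such an estimate holds was counted on some computed cases of the class; for further cases it may hold less often.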